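What could the forecaster see, and what could it not? It saw the two structures, the bonds that change, the level of theory and the medium, and it saw no number from the calculation.

The reaction as drawn is `[CH2:3]=[O+:7][O-:9].N#Cc1cccc([CH:6]=[CH2:5])c1>>N#Cc1cccc([C@@H:6]2[O:9][O:7][CH2:3][CH2:5]2)c1`. The step drawn here, read from left to right, is a 1,3-dipolar cycloaddition of a carbonyl oxide to an alkene. Partner A is `[CH2:3]=[O+:7][O-:9]`, which bears C3, O7 and O9, and partner B is `[CH2:5]=[CH:6]c1cccc(C#N)c1`, which bears C5 and C6.

Start with the drawing. In partner A, C3 is double-bonded to O7, and O7 is bonded to the terminal O9; O7 carries the positive formal charge and O9 the negative one. In partner B, C5 is the methylene end of the double bond, and C6 bears the benzene ring with its cyano group in the meta position. C3-C5 forms and O9-C6 forms, so the two ends of partner A bridge the double bond of partner B. C3-O7 drops to a single bond, and C5-C6 drops to a single bond. The product holds a five-membered ring with two neighbouring oxygen atoms. The transition state treated here is the endo one.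

What can be guessed from this alone? The forecaster pictured the carbonyl oxide as a highly reactive dipole with a weak oxygen-oxygen bond, and it reasoned that the barrier above the complex should be low. The cyano group should make the alkene slightly less nucleophilic, and it should raise the barrier slightly. The forecaster judged that C3-C5 would be the shorter forming bond at the saddle point. It thought that O9-C6 would stay at a greater distance, since the benzylic C6 could stabilise developing positive charge. The forecaster concluded that the transition state should be early, since both bonds should still be long and the step should run strongly downhill.

Is the located structure a true saddle point? It has a single imaginary frequency of 150i cm-1. What moves in that mode? Of the stretching of the two forming bonds in the imaginary mode, C3-C5 makes up 74%.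

How far apart do the atoms of each new bond stand? The optimised structure has C3-C5 measuring 2.50 Å at the transition state. The forecast of 2.20 Å for C3-C5 is 0.30 Å shorter than the calculated value. On the oxygen side the same structure has O9-C6 measuring 2.52 Å. As for that distance, the forecast of 2.50 Å for O9-C6 is 0.02 Å shorter than the calculated value and counts as a hit. And what do the finished bonds look like? The path ends with C3-C5 measuring 1.53 Å at the product end of the path and O9-C6 measuring 1.43 Å.

A distance leaves open how much bonding exists across it, so a second measure is needed. The bond orders are of Wiberg's kind, in the IAO basis and the charges are IAO charges, at B3LYP-D3(BJ)/def2-SVP. The calculated structure has a C3-C5 bond order of 0.19 at the transition state and an O9-C6 bond order of 0.13. The two drawn double bonds enter the same count with a C3-O7 bond order of 1.46 and a C5-C6 bond order of 1.72. What does that amount to as progress? C3-C5 has covered 18% of the way to its product bond order, and O9-C6 has covered 12% of the way to its product bond order. The two forming bonds have made 15% of their change in bond order on average, alongside a synchronicity of 0.81 at the transition state. Where, then, does the saddle point stand on the path? The blind forecast that the transition state would be early holds: the saddle point is early.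

Has charge moved between the partners by this point? Partner A has taken up 0.04 e of charge at the transition state, and partner B has given up 0.04 e of charge at the transition state. Which frontier pairing is the narrower one? The gap from the HOMO of partner A to the LUMO of partner B at B3LYP-D3(BJ)/def2-SVP, 4.9 eV, is larger than the gap from the HOMO of partner B to the LUMO of partner A at B3LYP-D3(BJ)/def2-SVP, 4.3 eV.

The energies remain. Barriers are counted from the complex of the two partners; unless something else is named they are given in free energy (harmonic, 1 atm), in the gas phase, at ωB97M-V/def2-TZVP//B3LYP-D3(BJ)/def2-SVP. What does reaching this geometry cost each partner? The electronic distortion energy of partner A at B3LYP-D3(BJ)/def2-SVP in the gas phase, 2.4 kcal/mol, is larger than that of partner B, 1.1 kcal/mol. What comes back from their contact? The calculation has an electronic interaction energy of -10.6 kcal/mol between the two distorted partners at the transition state at B3LYP-D3(BJ)/def2-SVP in the gas phase. How much does the whole step release? The two ends of the path come out with a reaction energy in free energy (harmonic, 1 atm) between the minima at the two ends of the path at ωB97M-V/def2-TZVP//B3LYP-D3(BJ)/def2-SVP in the gas phase that comes to -57.6 kcal/mol.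

And how high is the barrier, and how much hangs on the method? Keeping the structures of the saddle point and of the minima on both sides as B3LYP-D3(BJ)/def2-SVP gave them, the barrier in free energy (harmonic, 1 atm) above the complex of the two partners in the gas phase is 3.8 kcal/mol at B3LYP-D3(BJ)/def2-SVP, 3.8 kcal/mol at B3LYP-D3(BJ)/6-31G(d), 5.2 kcal/mol at M06-2X/6-311+G(d,p), 5.5 kcal/mol at ωB97X-D/def2-SVP and 4.7 kcal/mol at ωB97M-V/def2-TZVP. The blind forecast of 4.5 kcal/mol for the barrier in free energy (harmonic, 1 atm) above the complex of the two partners at ωB97M-V/def2-TZVP//B3LYP-D3(BJ)/def2-SVP in the gas phase lies 0.2 kcal/mol under the calculated value and counts as a hit.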